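In `C[C@@:7]1(C(F)(F)F)[CH2:3][O:4][C:8]1=O>>C[C:7](C(F)(F)F)=[C:8]=O.[CH2:3]=[O:4]`, the bonds C7-C3 and O4-C8 break, and C7-C8 and C3-O4 each rise to a double bond. The step drawn here, read from left to right, is a [2+2] cycloreversion of a beta-lactone to a ketene and a carbonyl compound.

What does the left side hold? It holds one molecule, `C[C@@:7]1(C(F)(F)F)[CH2:3][O:4][C:8]1=O`, whose ring has four members. Round that ring run C7, C3, O4 and C8, with C8 bonded back to C7.

What sits at each of these atoms? C7 carries a methyl group and a trifluoromethyl group, and it is a stereocentre as drawn. C3 is a methylene carbon with two hydrogens. O4 has its two ring bonds and nothing else. C8 bears a carbonyl oxygen outside the ring, and with O4 it makes up an ester group.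

What does the right side hold? It holds two molecules. The ketene `C[C:7](=[C:8]=O)C(F)(F)F` has C7 and C8 in a chain that ends at the carbonyl oxygen of C8, and C7 is no longer a stereocentre. Formaldehyde `[CH2:3]=[O:4]` consists of C3, its two hydrogens and O4.

Which pairs of atoms are newly joined? None are: every bond on the product side links atoms that were already bonded in the ring. The ring is gone: C7 and C3 stand in separate molecules, as do O4 and C8.

The energies are electronic, in the gas phase; the geometries come from B3LYP-D3(BJ)/def2-SVP and stay the same at both levels; a reaction energy is the difference between the separate, relaxed molecules of the two sides. The reaction energy of this step is 37.5 kcal/mol at B3LYP-D3(BJ)/def2-SVP, 38.3 kcal/mol at ωB97M-V/def2-TZVP; the shift is +0.8 kcal/mol. For this class (167 counted steps), the same change of level shifts the reaction energy by +1.3 kcal/mol in the median, by 0.0 kcal/mol to +1.8 kcal/mol in eight of ten; this step, one of those counted, lies inside that span. With a further step of this class in hand, add 1.3 kcal/mol to the value at B3LYP-D3(BJ)/def2-SVP, and the result estimates its reaction energy at ωB97M-V/def2-TZVP, give or take 1.3 kcal/mol, that span's farthest reach from its median; what the margin covers is the shift's spread among the counted steps, not the error of either level. This step by the rule: 37.5 kcal/mol plus 1.3 kcal/mol comes to 38.8 kcal/mol; the value computed at ωB97M-V/def2-TZVP is 38.3 kcal/mol; 0.5 kcal/mol apart, inside the margin.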